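Before any calculation, the forecaster could see the structures and the bonds that change, but it could see no energy, no length and no charge. The reaction as drawn is `C[N+:9](=[CH2:6])[CH2-:8].Clc1cccc(C[C:2]#[CH:1])c1>>C[N:9]1[CH2:6][CH:1]=[C:2](Cc2cccc(Cl)c2)[CH2:8]1`. The step drawn here, read from left to right, is a 1,3-dipolar cycloaddition of an azomethine ylide to an alkyne. Partner A is `[CH2:6]=[N+:9]([CH2-:8])C`, which bears C6, C8 and N9, and partner B is `[CH:1]#[C:2]Cc1cccc(Cl)c1`, which bears C1 and C2. In partner A, N9 carries a methyl group and stands between the two carbon ends, C6 and C8. In partner B, C1 is the terminal carbon of the triple bond, and C2 carries the benzyl group, whose ring has its chlorine in the meta position. Two bonds form, C6-C1 and C8-C2, so a five-membered ring closes from N9, C6, C1, C2 and C8. C1-C2 is drawn triple in partner B and double in the product, and C6-N9 is drawn double in partner A and single in the product.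

The forecaster reasoned that the ylide was unstabilized at both carbon ends. It argued that the benzyl group on C2 was a weak perturbation. The forecaster judged that the alkyne was essentially unactivated. The forecaster reasoned that the terminal carbon C1 was the more accessible end and bore the larger orbital coefficient. The benzyl group on C2 was expected to push that end a little further out. C6-C1 should therefore be the shorter forming bond at the transition state, and C8-C2 should be somewhat longer. The forecaster concluded that the transition state would be early, with a geometry still remote from the product. It argued that both forming bonds would stay long at that point, as the step should release a great deal of energy. The forecaster reasoned that a strongly destabilized ylide and the large energy release of the new bonds would ease the barrier above the complex of the two partners, and it judged the height from those two features.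

Now the calculation. What follows is electronic energy at ωB97M-V/def2-TZVP on geometries from B3LYP-D3(BJ)/def2-SVP in the gas phase, with each barrier counted from the complex of the two partners, wherever nothing else is named. The step has a 4.1 kcal/mol barrier in electronic energy above the complex of the two partners at ωB97M-V/def2-TZVP//B3LYP-D3(BJ)/def2-SVP in the gas phase. The blind forecast of 9.0 kcal/mol for the barrier in electronic energy above the complex of the two partners at ωB97M-V/def2-TZVP//B3LYP-D3(BJ)/def2-SVP in the gas phase was 4.9 kcal/mol too high. Across the whole step comes a -82.1 kcal/mol reaction energy in electronic energy between the minima at the two ends of the path at ωB97M-V/def2-TZVP//B3LYP-D3(BJ)/def2-SVP in the gas phase. The path has a single stage. Among the frontier orbitals of the partners stand the HOMO of partner A at -4.2 eV at B3LYP-D3(BJ)/def2-SVP and the LUMO of partner B at -0.6 eV at B3LYP-D3(BJ)/def2-SVP. The gap from the HOMO of partner B to the LUMO of partner A at B3LYP-D3(BJ)/def2-SVP, 6.7 eV, is larger than the gap from the HOMO of partner A to the LUMO of partner B at B3LYP-D3(BJ)/def2-SVP, 3.6 eV.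

The geometry of the saddle point comes next. The optimised structure has C6-C1 measuring 2.53 Å at the transition state. The forecast of 2.25 Å for C6-C1 was 0.28 Å too short. The other forming bond appears as C8-C2 measuring 2.52 Å. The forecast of 2.40 Å for C8-C2 was 0.12 Å too short, which counts as a hit. The ring closes with C6-C1 measuring 1.50 Å at the product end of the path and C8-C2 measuring 1.51 Å.

How far the electrons have moved is the remaining question. Bond orders are Wiberg bond orders in the IAO basis and charges are IAO charges, at B3LYP-D3(BJ)/def2-SVP. The two new bonds stand at C6-C1 with a bond order of 0.21 at the transition state and C8-C2 with a bond order of 0.19. Inside the partners, the same structure has C6-N9 with a bond order of 1.36, N9-C8 with a bond order of 1.35 and C1-C2 with a bond order of 2.65. Between the partners, partner A has given up 0.13 e of charge at the transition state, and partner B has taken up 0.13 e of charge at the transition state. Along the forming bonds, C6-C1 has covered 18% of the way to its product bond order at the transition state, and C8-C2 has covered 17% of the way to its product bond order. At the transition state, C6-C1 and C8-C2 are about equally far along. The two forming bonds have made 18% of their change in bond order on average at the transition state. The blind forecast that the transition state would be early holds: the transition state is early.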